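I begin with the drawing. Here is the whole step: `CC(=O)OCc1cccc[n:8]1.C[C:2](=[O:9])[O:1][OH:5]>>CC(=O)OCc1cccc[n+:8]1[O-:5].C[C:2]([OH:9])=[O:1]`. N8 is the nitrogen of a six-membered ring, and it carries no hydrogen. One ring carbon next to N8 bears a methylene group, and that methylene carries the ester group through an oxygen. In the other molecule, O5 holds H5 and is bonded to O1. O1 is bonded to C2. C2 also bears O9, drawn as a double bond, and a methyl group.

As drawn, from left to right, this step is an oxidation of a pyridine at nitrogen to its N-oxide by a peracid.

Now I count the changes. N8-O5 forms and H5-O9 forms. O5-H5 breaks and O5-O1 breaks. So two bonds form and two break. O1-C2 rises to a double bond, and C2-O9 drops to a single bond. On the right, N8 has a positive formal charge and O5 a negative one.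

That settles the bookkeeping, and the energies are still open. How high is the saddle point above the separated molecules? What separates the two sides? How far do those numbers differ from one level to another?

The saddle point and the minima on both sides were optimised at B3LYP-D3(BJ)/def2-SVP. Every other level here is a single point on those structures. I fix the convention: here the level is B3LYP-D3(BJ)/def2-SVP in the gas phase, energies are told in electronic energy and a barrier is measured from the separated molecules, save where something else is named.

I take the level of the optimisation as my starting place. The calculation finds a barrier of 7.4 kcal/mol in electronic energy above the separated molecules at B3LYP-D3(BJ)/def2-SVP in the gas phase. Between the two sides it has a -26.9 kcal/mol reaction energy in electronic energy between the separate, relaxed molecules of the two sides at B3LYP-D3(BJ)/def2-SVP in the gas phase.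

I move on to the B3LYP single point. This one yields a barrier of 13.0 kcal/mol in electronic energy above the separated molecules at B3LYP/6-31G(d)//B3LYP-D3(BJ)/def2-SVP in the gas phase. For the two sides, I note a -22.8 kcal/mol reaction energy in electronic energy between the separate, relaxed molecules of the two sides at B3LYP/6-31G(d)//B3LYP-D3(BJ)/def2-SVP in the gas phase. I write down the shift: going from B3LYP-D3(BJ)/def2-SVP to B3LYP/6-31G(d)//B3LYP-D3(BJ)/def2-SVP, in electronic energy in the gas phase, raises the barrier, counted from the separated molecules, by 5.6 kcal/mol.

The remaining functional is ωB97X-D, with its own basis set, and I treat it the same way. Here I get a barrier of 16.6 kcal/mol in electronic energy above the separated molecules at ωB97X-D/6-311+G(d,p)//B3LYP-D3(BJ)/def2-SVP in the gas phase. Its two sides are separated by a -26.9 kcal/mol reaction energy in electronic energy between the separate, relaxed molecules of the two sides at ωB97X-D/6-311+G(d,p)//B3LYP-D3(BJ)/def2-SVP in the gas phase. One line remains for my notes: going from B3LYP-D3(BJ)/def2-SVP to ωB97X-D/6-311+G(d,p)//B3LYP-D3(BJ)/def2-SVP, in electronic energy in the gas phase, raises the barrier, counted from the separated molecules, by 9.2 kcal/mol.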